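`COc1ccc([C:7]2=[C:6](C#N)[C@@H:3]3O[C@H:1]2[CH:2]=[CH:8]3)cc1`

What does the group on C7 do to the barrier when these bridged rings throw out acetylene?

Start with the drawing, before any energy comes in. Take the 4-methoxyphenyl member, `COc1ccc([C:7]2=[C:6](C#N)[C@@H:3]3O[C@H:1]2[CH:2]=[CH:8]3)cc1`. C7 carries the aryl group, and C6, its partner in the ring double bond, carries the cyano group. C7 is also joined to C1, and C6 to C3. These two ring-junction carbons each bear one hydrogen, and the oxygen links them. A second bridge runs from C1 through C2 and C8 back to C3, with a double bond between C2 and C8. Neither the aryl group nor the cyano group stands on an atom whose bond breaks, but each stands right next to one.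

Now write out both sides of the reaction: `COc1ccc([C:7]2=[C:6](C#N)[C@@H:3]3O[C@H:1]2[CH:2]=[CH:8]3)cc1>>COc1ccc(-[c:7]2[c:6](C#N)[cH:3]o[cH:1]2)cc1.[CH:8]#[CH:2]`. Two bonds break, C1-C2 and C3-C8, and no new bond forms. The two bridge carbons leave as acetylene, `C#C`. What stays behind is the five-membered ring of C7, C6, C3, the oxygen and C1, now a furan, `COc1ccc(-[c:7]2[cH:1]o[cH:3][c:6]2C#N)cc1`. Inside that ring, C6-C7 drops to a single bond, C3-C6 rises to a double bond and C7-C1 rises to a double bond, while outside it C2-C8 rises to a triple bond. All four members share these changes.

Only the aryl group on C7 differs. The 4-acetylphenyl member, `CC(=O)c1ccc([C:7]2=[C:6](C#N)[C@H:3]3[CH:8]=[CH:2][C@@H:1]2O3)cc1`, has an acetyl group on the ring carbon opposite the bond to C7, the same place that the methoxy group takes in the member we began with. In the 2-methoxyphenyl member, `COc1ccccc1[C:7]1=[C:6](C#N)[C@H:3]2[CH:8]=[CH:2][C@@H:1]1O2`, the methoxy group stands on the ring carbon next to the one bound to C7. In the 3-methoxyphenyl member, `COc1cccc([C:7]2=[C:6](C#N)[C@@H:3]3[CH:8]=[CH:2][C@H:1]2O3)c1`, it stands one carbon beyond that. You can sort them in two ways. Three members carry a methoxy group, at three different ring positions. Two members carry their group opposite the bond to C7, one a methoxy group and one an acetyl group.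

So what should the aryl group do, judging from the structures alone? The forecaster reasoned that anything steadying the furan through conjugation would also steady the transition state. The forecaster reasoned that a donor aryl group on C7 would pair with the cyano group on C6 across the new ring, and that this push-pull gain would lower the barrier, but it was mistaken to see a gain: the pairing already runs through the reactant's C6-C7 double bond and weakens in the furan. From that supposed gain, it reasoned that the 4-methoxyphenyl group should give the lowest barrier as the best donor. The forecaster judged that the twisted ring of the 2-methoxyphenyl group would pass on a bit less and would stand second. The forecaster thought that the 3-methoxyphenyl group could not donate through conjugation and would stand third. The forecaster expected that the 4-acetylphenyl group would compete with the cyano group for electron density and would give the highest barrier.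

Before we look at any energy, we need to fix what the energies mean. Unless something else is named, an energy here is an electronic energy at ωB97M-V/def2-TZVP on geometries from B3LYP-D3(BJ)/def2-SVP in the gas phase, and a barrier is counted from the reactant at its lowest located minimum.

Now the four barriers. The blind forecast that the barriers would rise in the order the 4-methoxyphenyl member, the 2-methoxyphenyl member, the 3-methoxyphenyl member and the 4-acetylphenyl member stays open: the calculation does not settle it: in rising order of the barrier in electronic energy above the reactant at its lowest located minimum at ωB97M-V/def2-TZVP//B3LYP-D3(BJ)/def2-SVP in the gas phase: the 4-acetylphenyl member, 43.5 kcal/mol, and the 3-methoxyphenyl member, 43.6 kcal/mol, and the 2-methoxyphenyl member, 43.8 kcal/mol, and the 4-methoxyphenyl member, 44.0 kcal/mol, about the same. Across the four, the calculation leaves a range of 0.5 kcal/mol between the lowest and the highest value of the barrier in electronic energy above the reactant at its lowest located minimum at ωB97M-V/def2-TZVP//B3LYP-D3(BJ)/def2-SVP in the gas phase in the series.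

Does anything else differ from member to member? Take the energy of the whole reaction next. In rising order of the reaction energy in electronic energy between the separate, relaxed molecules of the two sides at ωB97M-V/def2-TZVP//B3LYP-D3(BJ)/def2-SVP in the gas phase: the 4-acetylphenyl member, 19.2 kcal/mol, and the 2-methoxyphenyl member, 19.7 kcal/mol, and the 3-methoxyphenyl member, 19.8 kcal/mol, and the 4-methoxyphenyl member, 20.2 kcal/mol, about the same.

From the two ends of the reaction we can move to the saddle point between them, where one more convention is needed. By bond order is meant the Wiberg bond order in the IAO basis, by charge the IAO charge, at B3LYP-D3(BJ)/def2-SVP. On its position along the path, the transition state is late in all four members.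

How do the two breaking bonds stand in each member? Begin again with the methoxy group opposite the bond to C7: C3-C8 at the transition state of the 4-methoxyphenyl member, 2.16 Å, and C1-C2, 2.19 Å, are about the same. The calculation adds that at the transition state of the 4-methoxyphenyl member, C1-C2 and C3-C8 are about equally far along. Turning to the acetyl group, C1-C2 at the transition state of the 4-acetylphenyl member, 2.18 Å, is longer than C3-C8, 2.14 Å. Even so, at the transition state of the 4-acetylphenyl member, C1-C2 and C3-C8 are about equally far along. Moving the methoxy group next to the bond to C7, the optimised structure has 2.16 Å for C3-C8 and 2.16 Å for C1-C2 at the transition state of the 2-methoxyphenyl member, and C1-C2 and C3-C8 are about equally far along at the transition state of the 2-methoxyphenyl member. One ring carbon on, the distances come to 2.15 Å for C3-C8 and 2.18 Å for C1-C2 at the transition state of the 3-methoxyphenyl member. For that structure too, at the transition state of the 3-methoxyphenyl member, C1-C2 and C3-C8 are about equally far along.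

Finally, look at where the charge sits in two members with different groups opposite the bond to C7. On the carbons that leave as acetylene, the calculation places C2 with a charge of -0.21 e at the transition state of the 4-methoxyphenyl member and C8 with a charge of -0.21 e. The ring carbons they are parting from have C3 with a charge of 0.07 e and C1 with a charge of 0.05 e. With the acetyl group in that place, the departing carbons have C2 with a charge of -0.21 e at the transition state of the 4-acetylphenyl member and C8 with a charge of -0.21 e, and the ring carbons have C3 with a charge of 0.07 e and C1 with a charge of 0.05 e.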